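Student: In `C[C:2](C)=[N:6][C@H:8](N)[O:7]O>>C[C:2](C)(/[N:6]=[CH:8]\N)[O:7]O`, how high is the climb when the hydroperoxy group moves from C8 to C2, and what does the saddle point look like?

Tutor: Let us begin with somebody who had only the drawn structures. The forecaster thought at once of a shift of the hydroperoxy group across the carbon-nitrogen double bond. The reacting atoms C2, N6, C8 and O7 form a ring of four atoms at the transition state, and the forecaster expected such a ring to be costly. It reasoned that help would come from the two nitrogens next to C8. The forecaster pictured positive charge growing on C8 as the oxygen leaves, and it thought that the lone pairs of the amino nitrogen and of N6 would share that charge. The departing oxygen was expected to carry negative charge over to C2, which the forecaster judged to be ready to accept it. The forecaster concluded that the barrier should come out below what a shift lacking such support would cost. For the geometry, the forecaster expected both carbon-oxygen distances to be long and close to each other. It thought that the breaking bond would be the shorter of the two at the saddle point. The forecaster also assumed a product more stable than the reactant, and it reasoned that this would put the transition state in the middle of the path.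

Before the numbers, read the structures yourself. In the reactant `C[C:2](C)=[N:6][C@H:8](N)[O:7]O` the oxygen O7 sits on C8, the carbon that also bears the amino group and a hydrogen. In the product `C[C:2](C)(/[N:6]=[CH:8]\N)[O:7]O` it sits on C2, the carbon with the two methyl groups. C2-O7 forms. C8-O7 breaks. C2-N6 drops to a single bond, and C8-N6 rises to a double bond.

Now the geometry of the forming bond. In the optimised saddle point we find C2-O7 measuring 2.16 Å at the transition state, to be set beside C2-O7 measuring 1.47 Å at the product end of the path. The blind forecast of 2.05 Å for C2-O7 at the transition state was 0.11 Å too short, which counts as a hit. The bond that is given up starts with C8-O7 measuring 1.46 Å at the reactant end of the path, and the calculation finds C8-O7 measuring 2.22 Å at the transition state. On this second distance, the forecast of 1.95 Å for C8-O7 was 0.27 Å too short. The guess that the breaking bond would be the shorter of the two does not hold: at the saddle point C8-O7 is slightly longer than C2-O7.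

How far has each bond come? A convention is needed here: by bond order is meant the Wiberg bond order in the IAO basis, by charge the IAO charge, at B3LYP-D3(BJ)/def2-SVP. The computed structure has a C2-O7 bond order of 0.30 at the transition state and a C8-O7 bond order of 0.27. Counted as progress, C2-O7 has made 34% of its change in bond order, while C8-O7 has made 69% of its change in bond order. The backbone of the ring shows a C2-N6 bond order of 1.48 and a C8-N6 bond order of 1.34. As a mean, on average the two forming and breaking bonds stand at 52% of their change in bond order. Where the saddle point lies: the blind forecast that the transition state would be central holds: the saddle point is central.

The oxygen in transit can be followed by its charge: the path starts from O7 with a charge of -0.27 e at the reactant end of the path and reaches O7 with a charge of -0.43 e at the transition state.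

Finally your question about the height. For the energies, the level is ωB97M-V/def2-TZVP//B3LYP-D3(BJ)/def2-SVP in the gas phase and the energies are given in electronic energy, unless something else is named; a barrier is counted from the minimum at the reactant end of the path. Across the path, the two minima are separated by a -8.6 kcal/mol reaction energy in electronic energy between the minima at the two ends of the path at ωB97M-V/def2-TZVP//B3LYP-D3(BJ)/def2-SVP in the gas phase. The geometry level itself gives a 40.5 kcal/mol barrier in electronic energy above the minimum at the reactant end of the path at B3LYP-D3(BJ)/def2-SVP in the gas phase. A second functional on the same structures yields a 49.9 kcal/mol barrier in electronic energy above the minimum at the reactant end of the path at M06-2X/def2-TZVP//B3LYP-D3(BJ)/def2-SVP in the gas phase. The climb we take as reference comes out as a 46.5 kcal/mol barrier in electronic energy above the minimum at the reactant end of the path at ωB97M-V/def2-TZVP//B3LYP-D3(BJ)/def2-SVP in the gas phase. The blind forecast of 31.0 kcal/mol for the barrier in electronic energy above the minimum at the reactant end of the path at ωB97M-V/def2-TZVP//B3LYP-D3(BJ)/def2-SVP in the gas phase was 15.5 kcal/mol too low.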